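The bonds to be made and broken are named by the atom labels of the reaction `F[C:8]([CH:4]=[CH2:5])=[CH2:1].N#C[C:7]#[C:3]C#N>>N#C[C:7]1=[C:3](C#N)[CH2:1][C:8](F)=[CH:4][CH2:5]1`. The step drawn here, read from left to right, is a Diels-Alder reaction with an alkyne as the dienophile. Two bonds have to be made, C5-C7 and C1-C3, and no bond breaks outright: the other four changes are changes of bond order between atoms that stay joined. The diene `[CH2:5]=[CH:4][C:8](=[CH2:1])F` is a chain of four carbons in the sequence C1, C8, C4, C5, with the double bonds C8-C1 and C4-C5 linked through the single bond C4-C8. Its two ends, C1 and C5, are methylene carbons bearing two hydrogens each. The inner carbon C4 bears one hydrogen, and the inner carbon C8 bears the fluorine atom. The alkyne `N#C[C:7]#[C:3]C#N` holds the triple bond C7-C3, and each of these two carbons bears a cyano group and no hydrogen. C5 becomes bonded to C7, and C1 becomes bonded to C3, so each methylene end of the diene is joined to one alkyne carbon. C8-C1 drops to a single bond, and C5-C4 drops to a single bond as well. C4-C8 rises to a double bond. C7-C3 drops from a triple to a double bond. No bond to the fluorine atom or to a cyano group changes. The product `N#C[C:7]1=[C:3](C#N)[CH2:1][C:8](F)=[CH:4][CH2:5]1` has a new six-membered carbon ring, closed by C5-C7 and C1-C3. The ring holds two double bonds, separated by the methylene carbons C1 and C5: one joins the two carbons that bear cyano groups, and the other joins C4 to the fluorine-bearing C8. Counted from the separated molecules: electronic energies, gas phase, geometries from B3LYP-D3(BJ)/def2-SVP throughout. From B3LYP-D3(BJ)/def2-SVP to ωB97M-V/def2-TZVP this step's barrier goes from 13.1 kcal/mol to 17.4 kcal/mol: by +4.3 kcal/mol. Over 78 steps of the class, computed alike, that change has a median of +5.5 kcal/mol; its middle eight tenths run from +3.9 kcal/mol to +7.8 kcal/mol: this step lies inside that span. The barrier at B3LYP-D3(BJ)/def2-SVP with the class's median added came within 2.3 kcal/mol of the barrier at ωB97M-V/def2-TZVP in eight of ten or more of these steps: allow for as much on a next step of the class. This step's own sum, 18.6 kcal/mol, misses its barrier at ωB97M-V/def2-TZVP by 1.2 kcal/mol: within the allowance.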